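`C[C@@:4]1(c2ccccn2)[CH:7]=[CH:2][CH2:5][S:6]1(=O)=O>>C/[C:4](c1ccccn1)=[CH:7]\[CH:2]=[CH2:5].O=[S:6]=O`

`CC(C)C[C@@:4]1(C)[CH:7]=[CH:2][CH2:5][S:6]1(=O)=O>>CC(C)C/[C:4](C)=[CH:7]/[CH:2]=[CH2:5].O=[S:6]=O`

Each of the two reactions drawn here, read from left to right, is a cheletropic loss of sulfur dioxide from a 3-sulfolene to a diene.

One group on C4 is the single change: the 2-pyridyl member has a 2-pyridyl group there, attached through the ring carbon next to the ring nitrogen, and the isobutyl member has an isobutyl group, attached through its methylene carbon. C4 also bears a methyl group in both members. Each reactant is a five-membered ring made of S6, C4, C7, C2 and C5. S6 bears two oxygens, C7-C2 is the ring double bond, and C5 is a methylene. For both members, the drawn bond changes are these: C4-S6 breaks and C5-S6 breaks, so S6 leaves the ring, and no bond forms between atoms that were unconnected. Within the carbon chain, C7-C2 drops to a single bond, while C4-C7 and C2-C5 each rise to a double bond. Note the position: the varied group sits directly on C4, an atom that loses a bond to S6. The products are an open-chain diene running C5, C2, C7, C4, with the methyl and the varied group on its end carbon C4, and sulfur dioxide, which holds S6 and its two oxygens.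

One set of geometries, from B3LYP-D3(BJ)/def2-SVP, serves both kinds of energy, and the harmonic frequencies come from there too; the zero of both barriers is the reactant at its lowest located minimum; a gap is called only where it is larger than 1.0 kcal/mol; the level and the medium stay the same throughout: B3LYP-D3(BJ)/def2-SVP, in the gas phase; the free energies are for 298.15 K, each molecule taken as an ideal gas at 1 atm.

In electronic energy, the 2-pyridyl member has a barrier of 17.8 kcal/mol and the isobutyl member one of 22.5 kcal/mol: the two lie 4.7 kcal/mol apart, and the 2-pyridyl member has the lower barrier.

The barriers in free energy are 15.2 kcal/mol for the 2-pyridyl member and 19.4 kcal/mol for the isobutyl member; between the two lies a gap of 4.2 kcal/mol, the 2-pyridyl member being the lower.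

The change from electronic energy to free energy moves the 2-pyridyl member's barrier by -2.6 kcal/mol and the isobutyl member's by -3.1 kcal/mol; with its sign, as the isobutyl member's barrier less the 2-pyridyl member's, the gap reads +4.7 kcal/mol and then +4.2 kcal/mol: a move of 0.5 kcal/mol.

Across 397 counted pairs of 293 reactions in this class, a gap moves by 0.4 kcal/mol in the median where a barrier moves by 2.5 kcal/mol (sizes alone), and by 1.2 kcal/mol or less in eight pairs of ten; of the 225 pairs whose gap is called in electronic energy, the order is kept in free energy by 179, turned round by none and too close to call for 46; this pair is among those counted.

Should a further pair of this class come up, carry the gap over from electronic energy to free energy unchanged and allow 1.2 kcal/mol, which covers eight cases of ten; a single barrier is another matter: its median move, 2.5 kcal/mol, is at least twice the gap's, 0.4 kcal/mol; these numbers leave aside how near the harmonic treatment comes to the truth.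

With 0.5 kcal/mol, the move of this pair's gap lies within the 1.2 kcal/mol that eight of ten keep; the 2-pyridyl member has the lower barrier in electronic energy and in free energy alike: the order holds.

How often such an estimate holds was counted on some computed cases of the class; for further cases it may hold less often.

Outside that comparison, on the same geometries, the more reliable ωB97M-V/def2-TZVP gives electronic barriers of 32.3 kcal/mol for the 2-pyridyl member and 36.0 kcal/mol for the isobutyl member.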